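`C[C@@:7]1(C(F)(F)F)[CH2:8][O:6][C:1]1=O>>C[C:7](C(F)(F)F)=[CH2:8].O=[C:1]=[O:6]`

`CN(C)C(=O)[C@:7]1(C)[CH2:8][O:6][C:1]1=O>>CN(C)C(=O)[C:7](C)=[CH2:8].O=[C:1]=[O:6]`

Taken from left to right as drawn, each of the two reactions is a loss of carbon dioxide from a beta-lactone ([2+2] cycloreversion to an alkene).

One group differs between the two structures: the trifluoromethyl member has a trifluoromethyl group where the dimethylcarbamoyl member has a dimethylcarbamoyl group, attached through its carbonyl carbon. On the left-hand side of each reaction stands a single molecule built on a four-membered ring. Its ring atoms, in order, are C1, the carbonyl carbon, then O6, then the methylene carbon C8, then C7, which is bonded back to C1. C7 carries a methyl group and the varied group. On the right-hand side stand two molecules: carbon dioxide, holding C1 and O6, and an alkene with C7 and C8 as its double-bonded carbons. The bond changes are the same in both reactions. C7-C1 breaks and C8-O6 breaks. C7-C8 rises to a double bond, and O6-C1 rises to a double bond. The varied group sits directly on C7 on both sides, so it stands on an atom whose bonds change. On the left-hand side, that atom is the ring carbon bonded to C1 and C8; on the right-hand side, it is the alkene carbon double-bonded to C8.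

At neither level is a structure relaxed again: reactants and products stand as optimised at B3LYP-D3(BJ)/def2-SVP; one definition serves both members: right-hand side less left-hand side, taken between the separate, relaxed molecules of the two sides; reaction energies are ranked with their signs, the more negative being the lower, and not ranked at 1.0 kcal/mol or less apart; the four reaction energies are electronic energies, computed for the gas phase.

The trifluoromethyl member's reaction energy at B3LYP/def2-SVP amounts to -16.5 kcal/mol, the dimethylcarbamoyl member's to -14.4 kcal/mol; the two differ by 2.1 kcal/mol, with the trifluoromethyl member the lower.

At B3LYP-D3(BJ)/def2-SVP the reaction energy of the trifluoromethyl member is -12.4 kcal/mol and that of the dimethylcarbamoyl member -9.7 kcal/mol, so that the trifluoromethyl member lies 2.7 kcal/mol lower.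

On paper, the dimethylcarbamoyl member's reaction forwards and the trifluoromethyl member's backwards add up to an exchange, whose energy is the dimethylcarbamoyl member's reaction energy less the trifluoromethyl member's.

On going from B3LYP/def2-SVP to B3LYP-D3(BJ)/def2-SVP the reaction energy of the trifluoromethyl member shifts by +4.1 kcal/mol, the one of the dimethylcarbamoyl member by +4.7 kcal/mol; with its sign, the difference is +2.1 kcal/mol before and +2.7 kcal/mol after the change, 0.6 kcal/mol apart.

The count for this class covers 196 pairs built from 106 reactions: by size, reaction energies shift by 4.1 kcal/mol in the median and differences change by 0.2 kcal/mol; eight in ten differences change by no more than 0.6 kcal/mol; 140 pairs can be ranked at B3LYP/def2-SVP, and at B3LYP-D3(BJ)/def2-SVP the ranking is unchanged in 138, reversed in none and lost, as too close, in 2; the pairs counted for the class include this pair.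

For one more pair from the class, the difference at B3LYP/def2-SVP serves as the estimate at B3LYP-D3(BJ)/def2-SVP, to within 0.6 kcal/mol eight times out of ten; of the 140 ranked pairs the ranking survives in 138; one reaction energy alone shifts by 4.1 kcal/mol in the median, at least double the 0.2 kcal/mol of a difference; agreement between the two settings is counted; the accuracy of either level is a separate matter.

Held against that rule, this pair's difference changes by 0.6 kcal/mol, within the rule's 0.6 kcal/mol; the trifluoromethyl member stays the lower member, at B3LYP/def2-SVP and at B3LYP-D3(BJ)/def2-SVP.

How often such an estimate holds was counted on some computed cases of the class; for further cases it may hold less often.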